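`CC1(O)C[C:3](C)(O)[C:2]1(N)[OH:8]`

Notes to self on the ring of reacting atoms: C3, C2, O8 and H8. At the saddle point these four close a ring of four atoms, and every bond that changes in this step lies in it.

The starting material is `CC1(O)C[C:3](C)(O)[C:2]1(N)[OH:8]`. As drawn it is a carbocycle of four carbons. C2 carries an amino group and the hydroxyl group O8-H8. Its neighbour C3 carries a methyl group and a hydroxyl group of its own. The other neighbour of C2 in the carbocycle has the same pair of substituents, and a methylene group closes the cycle.

The product is `CC(O)(C[CH:3](C)O)[C:2](N)=[O:8]`, an open chain. Reading one structure against the other: C3-C2 breaks, and that opens the carbocycle. O8-H8 breaks. C3-H8 forms, so the hydrogen leaves the oxygen and ends up on the carbon that has been cut loose. C2-O8 rises to a double bond, which turns C2 with its amino group into a primary amide. Whole step for reference: `CC1(O)C[C:3](C)(O)[C:2]1(N)[OH:8]>>CC(O)(C[CH:3](C)O)[C:2](N)=[O:8]`.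

The saddle point and the minima on both sides of it were optimised at B3LYP-D3(BJ)/def2-SVP in the gas phase. All other levels below are single points on those geometries.

Questions to carry along. How high is the barrier at the level of the geometries? What does each of the other levels make of the same saddle point, and which way does each shift go? What does the ring opening give back in reaction energy?

Convention, stated a single time: energies are given in electronic energy at B3LYP-D3(BJ)/def2-SVP in the gas phase, unless something else is named, and a barrier is counted from the minimum at the reactant end of the path.

For the climb itself, on the geometries optimised at B3LYP-D3(BJ)/def2-SVP, the saddle point's and those of the minima on both sides, the barrier in electronic energy above the minimum at the reactant end of the path in the gas phase comes to 54.5 kcal/mol at B3LYP-D3(BJ)/def2-SVP, 54.4 kcal/mol at B3LYP/def2-SVP, 60.0 kcal/mol at M06-2X/def2-TZVP and 58.9 kcal/mol at ωB97M-V/def2-TZVP.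

Now the shifts, one level at a time, beginning with the same basis set. Set against B3LYP-D3(BJ)/def2-SVP, B3LYP/def2-SVP//B3LYP-D3(BJ)/def2-SVP moves the barrier, counted from the minimum at the reactant end of the path, by 0.0 kcal/mol, which counts as about the same, both in electronic energy in the gas phase. For the energy of the step, the single points at that level yield a reaction energy in electronic energy between the minima at the two ends of the path at B3LYP/def2-SVP//B3LYP-D3(BJ)/def2-SVP in the gas phase that comes to -34.9 kcal/mol. The reference value beside it, from the optimisation itself, is a reaction energy in electronic energy between the minima at the two ends of the path at B3LYP-D3(BJ)/def2-SVP in the gas phase that comes to -34.2 kcal/mol.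

Next the two levels with the other basis set. Set against B3LYP-D3(BJ)/def2-SVP, M06-2X/def2-TZVP//B3LYP-D3(BJ)/def2-SVP raises the barrier, counted from the minimum at the reactant end of the path, by 5.6 kcal/mol, both in electronic energy in the gas phase. The amide end of the path then comes with a reaction energy in electronic energy between the minima at the two ends of the path at M06-2X/def2-TZVP//B3LYP-D3(BJ)/def2-SVP in the gas phase that comes to -28.8 kcal/mol.

Final entry. Set against B3LYP-D3(BJ)/def2-SVP, ωB97M-V/def2-TZVP//B3LYP-D3(BJ)/def2-SVP raises the barrier, counted from the minimum at the reactant end of the path, by 4.5 kcal/mol, both in electronic energy in the gas phase. What goes with it for the step is a reaction energy in electronic energy between the minima at the two ends of the path at ωB97M-V/def2-TZVP//B3LYP-D3(BJ)/def2-SVP in the gas phase that comes to -28.7 kcal/mol.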